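Can you walk me through this step, from the drawn structures to the height of its barrier?

Gladly, and we can take it slowly, beginning with the groups on the reacting atoms in `Brc1ccc(/[N:8]=[CH:5]/[CH:3]=[CH:6]\[CH3:9])cc1>>Brc1ccc([NH:8]/[CH:5]=[CH:3]\[CH:6]=[CH2:9])cc1`. On the left, N8 bears a bromophenyl ring and a double bond to C5. C5 is joined to C3, C3 has a double bond to C6, and C6 carries the methyl carbon C9, which holds H9. C5, C3 and C6 each carry one hydrogen of their own. On the right, N8 still bears the ring but now also holds the former H9, and C9 has become a methylene end. So H9-N8 forms and H9-C9 breaks. Along the chain, C9-C6 and C3-C5 each rise to a double bond, while C6-C3 and C5-N8 each drop to a single bond. As drawn, from left to right, this step is a [1,5] sigmatropic shift of hydrogen from a methyl group, cis to the imine carbon and facing the lone pair of nitrogen, to the nitrogen of a 1-azadiene, giving a dienamine.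

Before any numbers, let us see what one would expect from these structures alone. The forecaster reasoned that the hydrogen would cross in one cyclic motion and that the double bonds would shift in that same motion, with no intermediate and no second stage. The forecaster thought that H9-C9 and H9-N8 would change together, since bond breaking at C9 and bond making at N8 should be synchronous. It reasoned that the imine side should be the more stable one, so the step should cost energy and the transition state should be late. The forecaster expected the barrier to be raised by the long trip of the hydrogen and by the limited help of the nitrogen end.

Now for the path, and two conventions to keep in mind. Unless something else is named, barriers are counted from the minimum at the reactant end of the path and given in electronic energy, in the gas phase, at B3LYP-D3(BJ)/def2-SVP. Also, the bond orders are of Wiberg's kind, in the IAO basis and the charges are IAO charges.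

Take H9, with C9 on one side and N8 on the other. 5% of the way along the stretch of the path in which the bonds change, the electronic energy at B3LYP-D3(BJ)/def2-SVP in the gas phase lies 9.5 kcal/mol above the minimum at the reactant end of the path; H9-N8 measures 1.89 Å (bond order 0.06), H9-C9 measures 1.10 Å (0.88).

Where does the transition state lie? The transition state is reached at 43% of the stretch of the path in which the bonds change.

How high is that point? The calculation gives a 29.1 kcal/mol barrier in electronic energy above the minimum at the reactant end of the path at ωB97M-V/def2-TZVP//B3LYP-D3(BJ)/def2-SVP in the gas phase. The path's own figure is a 25.2 kcal/mol barrier in electronic energy above the minimum at the reactant end of the path at B3LYP-D3(BJ)/def2-SVP in the gas phase. The blind forecast of 33.0 kcal/mol for the barrier in electronic energy above the minimum at the reactant end of the path at B3LYP-D3(BJ)/def2-SVP in the gas phase was 7.8 kcal/mol too high.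

Now the position of the saddle point. The blind forecast that the transition state would be late does not hold: the two forming and breaking bonds have made 50% of their change in bond order at the transition state, on average: by that measure (under 40% early, over 60% late) it is central; where it lies on the way, in per cent of the stretch, is another measure.

What of the sequence of H9-C9 and H9-N8? The blind forecast that the two bonds would change together along the path is left without a verdict here. At the transition state, H9-C9 and H9-N8 are about equally far along. H9-C9 is half changed at 42% of the stretch of the path in which the bonds change, and H9-N8 is half changed at 44% of that stretch.

As for the shape of the whole path, the blind forecast that the path would run in one stage holds: along the path the bonds change in one stage.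

Look once more at H9-N8 and H9-C9, now beyond the top. 52% of the way along the stretch of the path in which the bonds change, the electronic energy at B3LYP-D3(BJ)/def2-SVP in the gas phase lies 22.1 kcal/mol above the minimum at the reactant end of the path; H9-N8 measures 1.19 Å (bond order 0.60), H9-C9 measures 1.53 Å (0.27). The point at 52% of that stretch is not the path's end: its energy stands 21.7 kcal/mol above the minimum at the product end of the path. The step has a 0.4 kcal/mol reaction energy in electronic energy between the minima at the two ends of the path at B3LYP-D3(BJ)/def2-SVP in the gas phase.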